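Which bonds between the labelled atoms have to be made and broken in `CO[c:3]1[cH:1][cH:6]o[cH:7]1.C/[CH:5]=[CH:4]/[N+](=O)[O-]>>CO[C:3]1=[CH:1][C@@H:6]2O[C@H:7]1[C@@H:4]([N+](=O)[O-])[C@@H:5]2C`, and what does each reacting atom carry? The step drawn here, read from left to right, is a Diels-Alder reaction.

Two bonds have to be made: C6-C5 and C7-C4. Four other bonds change order. C6-C1 drops to a single bond, C3-C7 drops to a single bond, C5-C4 drops to a single bond, and C1-C3 rises to a double bond. No bond has to be broken outright.

The diene is `CO[c:3]1[cH:1][cH:6]o[cH:7]1`, a furan whose five-membered ring runs through the oxygen, C6, C1, C3 and C7. Its four carbons are the diene, with C6 and C7 as the two ends, each bonded to the ring oxygen. C3 carries a methoxy group, while C1, C6 and C7 each carry one hydrogen. The partner is `C/[CH:5]=[CH:4]/[N+](=O)[O-]`, a propene with a nitro group at one end of its double bond. C5 carries the methyl group and one hydrogen; C4 carries the nitro group and one hydrogen. As drawn, the methyl and nitro groups stand trans across the double bond. C6, the ring carbon bonded to C1, pairs with the methyl-bearing C5. C7, the ring carbon bonded to the methoxy-bearing C3, pairs with the nitro-bearing C4.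

In the product `CO[C:3]1=[CH:1][C@@H:6]2O[C@H:7]1[C@@H:4]([N+](=O)[O-])[C@@H:5]2C`, a new carbocycle runs through C6, C1, C3, C7, C4 and C5, and the furan oxygen now bridges C6 and C7. The methoxy group stands on the new double bond at C3. At the saddle point the reacting atoms form a ring of six atoms, and the shape of the transition state is exo.

On geometries from B3LYP-D3(BJ)/def2-SVP throughout: electronic energies in the gas phase, with barriers from the separated molecules. The barrier of this step: 17.8 kcal/mol at M06-2X/def2-TZVP; 17.8 kcal/mol at ωB97M-V/def2-TZVP; the move, 0.0 kcal/mol. Over 3,831 steps of the class, computed alike, that change has a median of +0.7 kcal/mol; its middle eight tenths run from -0.2 kcal/mol to +1.2 kcal/mol: this step lies inside that span. Add the class's median to a barrier at M06-2X/def2-TZVP: in eight of ten or more of these steps the sum lay within 0.9 kcal/mol of the barrier at ωB97M-V/def2-TZVP; on a next step of the class allow for as much. For this step the sum is 18.5 kcal/mol and the barrier at ωB97M-V/def2-TZVP 17.8 kcal/mol: 0.7 kcal/mol apart, within the allowance.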